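A: Start with `[CH3:1][O:2][CH2:9][CH:5]=[O:7]`. A methyl group, C1, sits on the ether oxygen O2. O2 is joined to the methylene carbon C9, and C9 carries the aldehyde group made of C5 and O7.

B: And the products?

A: `[CH2:1]=[O:2]` and `[CH2:9]=[CH:5][OH:7]`. H1 belongs to the methyl group at the start and is found on O7 at the end. C1-H1 breaks, O7-H1 forms, and O2-C9 breaks. C1-O2 rises to a double bond, C9-C5 rises to a double bond, and C5-O7 drops to a single bond.

B: Count the atoms that take part.

A: H1, C1, O2, C9, C5, O7. That makes a ring of six atoms at the transition state.

B: What would one expect from the structures alone?

A: A forecaster who saw only the structures expected one transition state and no intermediate, with the hydrogen shift and the ether cleavage as parts of a single cyclic event. The forecaster reasoned that the fragmentation should cost energy, since the enol was thought to be a poor tautomer. From that the forecaster inferred that the transition state should be late.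

B: And the sequence inside the event?

A: The forecaster expected O2-C9 to change before O7-H1. It reasoned that the ether bond would be the weakest of the ring, and that its stretching should make O7 ready to accept H1. For the height, the forecaster argued that a methyl hydrogen would have to be brought over the carbonyl oxygen at some cost.

B: Then walk the path. Conventions before anything else.

A: For the energies, the level is B3LYP-D3(BJ)/def2-SVP in the gas phase and the energies are given in electronic energy, unless something else is named; a barrier is counted from the minimum at the reactant end of the path. For the bonds, by bond order is meant the Wiberg bond order in the IAO basis, by charge the IAO charge.

B: Where do H1 and the ether bond stand on the way up?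

A: Look at the three bonds that form or break: 51% into the stretch of the path in which the bonds change, the electronic energy at B3LYP-D3(BJ)/def2-SVP in the gas phase stands at 49.8 kcal/mol above the minimum at the reactant end of the path; O7-H1 is 1.42 Å long (bond order 0.22), C1-H1 is 1.18 Å long (0.68), O2-C9 is 1.89 Å long (0.62).

B: Where is the top?

A: The calculation finds that the transition state comes at 61% of the stretch of the path in which the bonds change. Its height comes out as a barrier of 54.6 kcal/mol in electronic energy above the minimum at the reactant end of the path at B3LYP-D3(BJ)/def2-SVP in the gas phase. On the same geometries the calculation also gives a barrier of 62.2 kcal/mol in electronic energy above the minimum at the reactant end of the path at ωB97M-V/def2-TZVP//B3LYP-D3(BJ)/def2-SVP in the gas phase.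

B: How did the guess of the height do?

A: On that, the blind forecast of 50.0 kcal/mol for the barrier in electronic energy above the minimum at the reactant end of the path at B3LYP-D3(BJ)/def2-SVP in the gas phase came out 4.6 kcal/mol too low.

B: And the two breaking bonds at the top?

A: By the calculation, C1-H1 and O2-C9 are about equally far along at the transition state. On the place of the transition state, the blind forecast that the transition state would be late does not hold: judged by how far the bond changes have come, the transition state is central.

B: Now beyond the top. Which atom holds H1 there, and how long is the ether bond?

A: On the product side, 77% into the stretch of the path in which the bonds change, the electronic energy at B3LYP-D3(BJ)/def2-SVP in the gas phase stands at 47.8 kcal/mol above the minimum at the reactant end of the path; O7-H1 is 1.02 Å long (bond order 0.72), C1-H1 is 1.64 Å long (0.14), O2-C9 is 2.01 Å long (0.22).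

B: Is there any resting place between the ends?

A: On the shape, the blind forecast that the path would run in one stage holds: the path runs in one stage.

B: That leaves the sequence. Where does each bond pass its midpoint?

A: For the hydrogen's new bond, O7-H1 reaches half of its change at 58% of the stretch of the path in which the bonds change. For the ether bond, O2-C9 reaches half of its change at 58% of that stretch. On the sequence, the blind forecast that O2-C9 would change before O7-H1 along the path stays open: the calculation does not settle it.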